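What happens to the bonds in the step `C[C:7](N)([NH2:2])[CH2:5][CH:9]=[CH2:6]>>[H]/[N:2]=[C:7](\C)N.[CH3:6][CH:9]=[CH2:5]`, and how high is its barrier? Two amino groups and a methyl group sit on C7 of the geminal diamine `[CH2:6]=[CH:9][CH2:5][C:7](C)(N)[NH2:2]`, and the fourth bond of C7 goes to C5, the methylene carbon of an allyl chain. A carbon-hydrogen bond forms, a carbon-carbon bond breaks, a hydrogen-nitrogen bond breaks, a carbon-carbon single bond becomes a double bond, a carbon-nitrogen single bond becomes a double bond and a carbon-carbon double bond becomes a single bond: this pattern the step shares with the other members of its class, steps that start from one molecule, all from two public data sets, all recomputed alike. For the class it counts which bonds change and which of them share an atom, nothing else in the molecule; no member has more than 10 non-hydrogen atoms.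

N2 is one of the two amino nitrogens, and it bears H2 and a second hydrogen. C5 is joined by a single bond to C9, and C9 by a double bond to the terminal methylene carbon C6. N2-H2 breaks, and C6-H2 forms at the terminal carbon of the chain. C7-C5 breaks, and this cut parts the one molecule into two. C7-N2 rises to a double bond, C9-C5 rises to a double bond, and C6-C9 drops to a single bond. At the saddle point the reacting atoms form a ring of six atoms. In the amidine `[H]/[N:2]=[C:7](\C)N`, C7 now bears the methyl group, the amino group and N2, and N2 bears one hydrogen. In propene, `[CH2:5]=[CH:9][CH3:6]`, C6 now bears three hydrogens and C5 bears two.

Counted from the minimum at the reactant end of the path: electronic energies, gas phase, geometries from B3LYP-D3(BJ)/def2-SVP throughout. 42.7 kcal/mol at M06-2X/def2-TZVP, 44.1 kcal/mol at ωB97M-V/def2-TZVP: this step's barrier moves by +1.4 kcal/mol between the two. The class's own record, 62 steps computed alike: a median move of +1.4 kcal/mol, eight of ten from -0.2 kcal/mol to +2.1 kcal/mol: this step lies inside that span. The class moves by +1.4 kcal/mol in the median, by less than its allowance; on a single step the median may help or not; for a next step of this class computed alike, add the class's median to its barrier at M06-2X/def2-TZVP and allow 1.6 kcal/mol either way for the barrier at ωB97M-V/def2-TZVP: it held in eight of ten or more of these steps. With nothing added this step's barriers at M06-2X/def2-TZVP and at ωB97M-V/def2-TZVP lie 1.4 kcal/mol apart; once the median is added the distance is 0.0 kcal/mol (the sum: 44.1 kcal/mol): within the allowance. This step belongs to the 62 steps counted.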